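How high is the barrier here? That is your question, and we reach it by way of the drawing.

`[Pd:5]([CH2:3][CH2:4]c1c(OC)c(c2c([C@H]([C@@H](C(C)(O2)C)OC)Cl)c1OC)C(C)=O)([Cl:1])<-[C:6]1N(CCN1c1c(C)cc(C)cc1C)c1c(cc(C)cc1C)C>>[PdH:5]<-1(<-[C:6]2N(c3c(C)cc(C)cc3C)CCN2c2c(cc(C)cc2C)C)(<-[CH:4](=[CH2:3]1)c1c(c(c2c([C@@H](Cl)[C@@H](C(C)(O2)C)OC)c1OC)C(C)=O)OC)[Cl:1]`

The step is a beta-hydride elimination at palladium. Begin with what sits on the metal. Pd5 carries a chain through C3, a methylene carbon, and the next carbon, C4, holds H4 and a benzene ring. In the starting complex Pd5 bears a dimesityl imidazolidinylidene carbene and chloride. Between the nitrogens of that carbene runs a saturated bridge of methylene groups. The benzene ring on C4 has every position taken: around it sit a pair of methoxy groups, an acetyl group, and a second ring completed through an oxygen. That second ring carries a chlorine, a further methoxy group and a pair of methyl groups. Its stereocentres lie away from the metal, and the step leaves their bonds untouched.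

Energies and coordinates were taken from OrbMol v2, a neural network potential.

Which atoms move? In the drawing Pd5-H4 forms while C4-H4 breaks; C4 joins Pd5 as part of the bound alkene. The benzene ring and everything on it simply ride along on C4.

The drawing leaves open a pair of questions. Does H4 touch the metal already at the start? The drawing omits it, but at the start H4 and C4 are already held by Pd5, an agostic contact. And how do the groups stand around Pd5? On Pd5, C3 lies opposite C6 at the start and the former H4 opposite Cl1 at the end, and no rearranged form was calculated.

Now the shape at the three points. How far has H4 travelled by the saddle point? C4-H4 is 1.18 Å before the step and 1.63 Å at the saddle. At the saddle point Pd5-H4 is 1.57 Å, after the step 1.53 Å. What do the chain carbons do meanwhile? Pd5-C4 runs from 2.34 Å before the step to 2.25 Å at the transition state. Before the step Pd5-C3 is 2.00 Å, at the transition state 2.09 Å, after the step 2.26 Å. At the saddle point C3-C4 measures 1.41 Å; it is 1.49 Å before the step and 1.36 Å after the step. And the other groups on the metal? Before the step Pd5-C6 is 2.13 Å, at the saddle point 2.07 Å, after the step 1.99 Å. Pd5-Cl1 goes from 2.33 Å through 2.39 Å in the transition state to 2.43 Å.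

Back to your question, with a word first on how the energies were obtained. OrbMol v2 aims to copy ωB97M-V/def2-TZVPD; a small network trained at that level on like steps corrected the electronic energies. Here is the frame for every energy that follows. Barriers count from the first minimum, as gas-phase electronic energy, except where stated. The answer to the opening question is a saddle point 3.6 kcal/mol above the start in electronic energy, with 3.5 kcal/mol as the free energy of activation at 298 K and one atmosphere (low modes treated after Grimme). A single starting conformer lies behind the barrier.

Where does the step end? The second minimum sits 12.7 kcal/mol below the first in electronic energy. The free energy of the step at 298 K comes to -13.3 kcal/mol. The thermal terms were taken from the uncorrected potential. One caveat remains for the reader of these numbers. Electronic energies contain no zero-point energy, while a hydrogen moves in this step.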